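In `CC[C:1]#[N+:2][N-:9]C.COC[C:7]#[N:4]>>CC[c:1]1[n:2][n:9](C)[c:7](COC)[n:4]1`, C1-N4 and N9-C7 have to be made. As drawn, from left to right, this step is a 1,3-dipolar cycloaddition of a nitrile imine to a nitrile. On the left stand two neutral molecules. The nitrile imine presents three reacting atoms in a chain, C1, N2 and N9. C1 carries an ethyl group, N2 bears a formal positive charge, and N9 bears a formal negative charge and a methyl group. The nitrile is methoxyacetonitrile. Its C7 carries a methoxymethyl group, whose ether oxygen stands one carbon away from C7, and its N4 has C7 as its one neighbour. On the right stands one neutral molecule, a triazole. C1-N4 forms between the carbon end of the nitrile imine and the nitrogen of the nitrile. N9-C7 forms between the nitrogen end of the nitrile imine and the carbon of the nitrile. The ring that closes has five members, C1, N2, N9, C7 and N4, three of them nitrogen and two carbon. N9 has three neighbours in the product, N2, C7 and its methyl group, and neither N2 nor N9 carries a formal charge there. The energies are electronic, in the gas phase; by reaction energy is meant the difference between the separate, relaxed molecules of the two sides; both levels are run on one set of geometries, from B3LYP-D3(BJ)/def2-SVP. This step's reaction energy is -88.3 kcal/mol at B3LYP-D3(BJ)/def2-SVP and -79.2 kcal/mol at B3LYP-D3(BJ)/def2-TZVP; the shift is +9.1 kcal/mol. Among the 63 steps counted for this class, the shift has its median at +9.2 kcal/mol; +8.1 kcal/mol to +10.5 kcal/mol holds eight of ten; among those counted, this step lies inside that span. On a further step of the class, the class's rule gives its reaction energy at B3LYP-D3(BJ)/def2-TZVP as the one at B3LYP-D3(BJ)/def2-SVP plus 9.2 kcal/mol; the margin is 1.3 kcal/mol, as far as that span reaches from the median; such a margin covers the move from one level to the other and says nothing of the error left at the second. This step by the rule: -88.3 kcal/mol plus 9.2 kcal/mol comes to -79.1 kcal/mol, where B3LYP-D3(BJ)/def2-TZVP gives -79.2 kcal/mol, a gap of 0.1 kcal/mol, inside the margin.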